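Which bonds change in the step `COc1cccc(C[S@H+:7][SiH2-:3])c1>>COc1cccc(C[S:7][SiH3:3])c1`, and how high is its barrier? The step drawn here, read from left to right, is a shift of a hydrogen from sulfur to silicon in the Lewis adduct of a silylene with a single thiol molecule, the second half of the insertion into the S-H bond, computed in the gas phase. In the reactant `COc1cccc(C[SH+:7][SiH2-:3])c1`, sulfur S7 carries three groups: H7, Si3 and a methylene carbon that joins it to a benzene ring. S7 bears the formal positive charge, and the labelled structure draws it as a stereocentre. Si3, bonded directly to S7, carries two hydrogens and bears the formal negative charge. The benzene ring has a methoxy group meta to the methylene carbon. In this step the S7-H7 bond breaks and the Si3-H7 bond forms, as H7 passes from S7 to Si3. In the product `COc1cccc(C[S:7][SiH3:3])c1`, S7 has two groups, Si3 and the methylene carbon, and Si3 has three hydrogens, the former H7 among them. Neither atom bears a formal charge in the product. Barriers are heights above the reactant at its lowest located minimum; the barriers told here are electronic energies, all at B3LYP-D3(BJ)/def2-SVP; a solvent model enters by single points alone, on the geometries optimised in the gas phase. In the gas phase this step's barrier is 15.7 kcal/mol; in a conductor-like polarizable continuum model of toluene it is 18.0 kcal/mol: a change of +2.3 kcal/mol. Looking at all 141 counted steps of this class, the shifts centre on a median of +2.0 kcal/mol, with eight of ten inside +1.5 kcal/mol to +2.4 kcal/mol; this step belongs to those counted and lies within that span. If a further step of this class is in question, add 2.0 kcal/mol to the value in the gas phase, and the result estimates that step's barrier in the conductor-like model of toluene; the margin on that is 0.5 kcal/mol, the farthest that the span runs from its median; that margin is on the change of medium alone. Taking this step as the case, 15.7 kcal/mol plus 2.0 kcal/mol is 17.7 kcal/mol, beside 18.0 kcal/mol computed in the conductor-like model of toluene, a distance of 0.3 kcal/mol, inside the margin; with nothing added the gap would be 2.3 kcal/mol.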